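Start at the reactant end of the path, with every bond still as drawn on the left: `C[C@H:2]1[CH2:6][C:8](C2CCC2)=[N:7]1>>C/[CH:2]=[N:7]/[C:8](C1CCC1)=[CH2:6]`. The step drawn here, read from left to right, is a four-electron ring opening of a 1-azetine.

Note to self: walk round the reactant atom by atom. It is a four-membered ring of three carbons and one nitrogen, with one double bond in the ring. C2 is the stereocentre: it holds a methyl group and one hydrogen, and it is bonded to C6 and N7. C6 is a methylene carbon, bonded to C2 and C8. C8 holds the cyclobutyl group and carries no hydrogen. C8-N7 is the ring's double bond. N7 carries no hydrogen and is joined to C2 by a single bond.

Now the right-hand side. The product is open: the former ring atoms stand in a chain, with C6 as a terminal methylene at one end and C2 at the other, still holding its methyl group and its hydrogen. The cyclobutyl group is still on C8.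

Bond by bond, C6-C2 breaks. That is the one bond lost, and no bond forms between atoms that were apart. The remaining ring bonds stay as connections and change in order: C6-C8 rises to a double bond, N7-C2 rises to a double bond, and C8-N7 drops to a single bond. The drawing has one double bond on the left and two on the right, and in the product the single bond C8-N7 links those two.

Reactant and product are isomers. No hydrogen shifts from one atom to another: C6 keeps its two hydrogens and C2 its one.

What sits on the reacting atoms, then: the methyl group on C2, the cyclobutyl group on C8, nothing but hydrogens on C6, and no substituent on N7. The cyclobutyl group is a second four-membered ring, drawn intact on both sides, and the methyl group is drawn unchanged too. In the product C2 is a doubly bonded carbon, and the stereocentre of the reactant is gone.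

Counted from the minimum at the reactant end of the path, the energies are electronic, at B3LYP-D3(BJ)/def2-SVP in the gas phase; how far a bond has come is measured by the share made of its change in Wiberg bond order from end to end of the path. 32.6 kcal/mol is the barrier, -6.5 kcal/mol the reaction energy. The saddle point in numbers: C6-C2 2.11 Å (bond order 0.58). There the breaking bond has come 44% of its way; in its class, 284 steps computed alike, the median is 46% and eight of ten lie between 44% and 50%: this step lies at the lower edge of that span, within a point of its end. These steps split at their median reaction energy, -6.2 kcal/mol: the more downhill half has its saddle points at a median of 45%, the other half at 47%: in this class the bonds have come less far at the saddle points of the more downhill steps; this step is of the more downhill half. Beside two other classes computed alike, from the most downhill on, each with its median reaction energy and the median of how far the bonds have come at its saddle points: 222 steps of the kind a diimide reduction of an alkene: -71.4 kcal/mol, 21%; 174 steps of the kind a 6 pi electrocyclic ring closure: -22.7 kcal/mol, 40%; this step's own class, 284 steps: -6.2 kcal/mol, 46%. In this step's class the bonds have come within 4 points of the class's median in eight of ten or more of the steps: so much to allow for on a next step of the class; less far the more downhill that next step is.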